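Two new bonds have to be made in `CC(C)(C)OC(=O)[CH:3]=[N+:2]=[N-:4].N#C[C:5]#[C:6]C#N>>CC(C)(C)OC(=O)[C@H:3]1[N:2]=[N:4][C:6](C#N)=[C:5]1C#N`: C3-C5 and N4-C6. No bond has to break outright. C3-N2 drops to a single bond, and C5-C6 drops from a triple to a double bond.

Start with the left side. The diazo compound `CC(C)(C)OC(=O)[CH:3]=[N+:2]=[N-:4]` has a three-atom unit, C3, N2 and N4, and C3 carries one hydrogen and the tert-butyl ester group. N2 bears the formal positive charge and N4 the formal negative one. The other reactant, `N#C[C:5]#[C:6]C#N`, has two alkyne carbons, C5 and C6, and each bears one cyano group. The two ends of that alkyne are alike as drawn, so one connectivity of product results whichever end meets C3.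

Now follow the ends of the three-atom unit. C3 joins C5, N4 joins C6, and the two reactants close up into `CC(C)(C)OC(=O)[C@H:3]1[N:2]=[N:4][C:6](C#N)=[C:5]1C#N`. That product has a five-membered ring, running through C3, N2, N4, C6 and C5. C3 has a double bond to N2 on the left and single bonds to N2 and C5 on the right. N4 has N2 as its one neighbour on the left and picks up C6 on the right. The ring keeps both cyano groups, on C5 and C6, and C3 keeps its hydrogen and its ester group. The product is drawn with no formal charges at all.

C3-C5 and N4-C6 form in the same step. At the saddle point of that step the reacting atoms form a ring of five atoms, and the ester carbonyl group there is s-cis to the reacting C3-N2 double bond. The question for a chemist planning this reaction is how high the barrier of that step stands.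

No structure was relaxed in a solvent: each number there rests on single points at the gas-phase geometries and is set against the gas phase; energies are electronic, at B3LYP-D3(BJ)/def2-SVP, the barrier counted from the complex of the two partners; 0.5 kcal/mol or less counts as about the same. The calculation finds a barrier of 15.6 kcal/mol in the gas phase for this step. With the conductor-like model, acetonitrile lowers the barrier by 2.2 kcal/mol; toluene lowers it by 1.1 kcal/mol. With SMD, acetonitrile lowers the barrier by 2.7 kcal/mol; toluene lowers it by 1.4 kcal/mol. For each solvent the two continuum models, the conductor-like one and SMD, give barriers within 0.5 kcal/mol of each other. Charges are IAO charges. The labelled atoms are C3, the diazo carbon; N2 and N4, the two diazo nitrogens; and C5 and C6, the two alkyne carbons: at them C3-C5 and N4-C6 form, C3-N2 drops to a single bond and C5-C6 drops to a double bond. Signs aside, the labelled atoms bear 0.18 e less charge at the transition state than at the reactant end of the path. Take 100 steps computed alike whose labelled atoms bear over 0.10 e less charge, signs aside, at the transition state: acetonitrile in the conductor-like model lowers the barrier in 31 of them, leaves it about the same in 37 and raises it in 32; this step is among the 31 with the lower barrier; in SMD acetonitrile lowers this step's barrier.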